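I start with what the drawing shows. The reactant is `C/[N:5]=[C:6](/C)[CH:8](O)[C:3](C)=O`. N5 carries a methyl group and is double-bonded to C6. C6 carries a methyl group of its own and is joined to C8. C8 bears a hydroxyl group and one hydrogen, and it holds C3. C3 is the carbon of an acetyl group, with its oxygen and its methyl.

Now the product, `C[N:5]([C:3](C)=O)/[C:6](C)=[CH:8]\O`. The acetyl carbon sits on nitrogen. I write down the changes. N5-C3 forms. C3-C8 breaks. C6-C8 rises to a double bond. N5-C6 drops to a single bond. So the acetyl group moves from carbon to nitrogen, across C6, and the hydroxyl group ends on a carbon-carbon double bond.

What does the saddle point look like? The reacting atoms are N5, C6, C8 and C3. At the saddle point they form a ring of four atoms. I commit to that.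

The saddle point and the minima on both sides were optimised at B3LYP-D3(BJ)/def2-SVP. Every other level is a single point on those geometries. Before any energy I fix the convention: barriers are counted from the minimum at the reactant end of the path; unless something else is named they are given in electronic energy, in the gas phase, at B3LYP-D3(BJ)/def2-SVP.

My questions are plain. How high is the climb through this ring? What does the barrier become when I go to another level? What does the dispersion term do to it?

I take the dispersion term to begin with. In the calculation, at B3LYP-D3(BJ)/def2-SVP, in electronic energy, the D3(BJ) dispersion term lowers the barrier, counted from the minimum at the reactant end of the path, by 1.2 kcal/mol.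

Next I go to a different level with a different basis set. Here, set against B3LYP-D3(BJ)/def2-SVP, M06-2X/def2-TZVP//B3LYP-D3(BJ)/def2-SVP raises the barrier, counted from the minimum at the reactant end of the path, by 3.8 kcal/mol, both in electronic energy in the gas phase.

One level is left. For it, set against B3LYP-D3(BJ)/def2-SVP, ωB97M-V/def2-TZVP//B3LYP-D3(BJ)/def2-SVP raises the barrier, counted from the minimum at the reactant end of the path, by 5.2 kcal/mol, both in electronic energy in the gas phase.

Those are the shifts. Now the barriers themselves, in the same order of levels. I start at the geometry's own level, where the computed value is a barrier in electronic energy above the minimum at the reactant end of the path at B3LYP-D3(BJ)/def2-SVP in the gas phase that comes to 58.0 kcal/mol. Leaving out the dispersion term, I find a barrier in electronic energy above the minimum at the reactant end of the path at B3LYP/def2-SVP//B3LYP-D3(BJ)/def2-SVP in the gas phase that comes to 59.2 kcal/mol. The next single point yields a barrier in electronic energy above the minimum at the reactant end of the path at M06-2X/def2-TZVP//B3LYP-D3(BJ)/def2-SVP in the gas phase that comes to 61.8 kcal/mol. The remaining single point comes out as a barrier in electronic energy above the minimum at the reactant end of the path at ωB97M-V/def2-TZVP//B3LYP-D3(BJ)/def2-SVP in the gas phase that comes to 63.1 kcal/mol.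

What about the energy between the two ends of the path? I take the same order again. The geometry's own level has a reaction energy of -14.8 kcal/mol in electronic energy between the minima at the two ends of the path at B3LYP-D3(BJ)/def2-SVP in the gas phase. With the dispersion term left out there is a reaction energy of -14.3 kcal/mol in electronic energy between the minima at the two ends of the path at B3LYP/def2-SVP//B3LYP-D3(BJ)/def2-SVP in the gas phase. Then comes a reaction energy of -12.9 kcal/mol in electronic energy between the minima at the two ends of the path at M06-2X/def2-TZVP//B3LYP-D3(BJ)/def2-SVP in the gas phase. To close, the calculation gives a reaction energy of -11.7 kcal/mol in electronic energy between the minima at the two ends of the path at ωB97M-V/def2-TZVP//B3LYP-D3(BJ)/def2-SVP in the gas phase.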